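`C=[C:3]([C:9](=O)O)[C@@H:7](C)[O:4]O`

The alkene carbon C3 carries a methylene end and a carboxylic acid group, and the carbon of that acid group is C9. Next to C3 stands C7, which bears a methyl group, one hydrogen and a hydroperoxide group. The oxygen of that group bound to C7 is O4, and the second oxygen carries the hydrogen. The change as drawn is `C=[C:3]([C:9](=O)O)[C@@H:7](C)[O:4]O>>C=[C:3]=[CH:7]C.O=[C:9](O)[O:4]O`. The four carbons of the chain stay behind as the allene `C=C=CC`, and the acid carbon leaves with the two peroxide oxygens as `O=C(O)OO`.

One bond forms and two break. C9-O4 forms, while C9-C3 breaks and C7-O4 breaks. C7-C3 rises to a double bond. C3, C9, O4 and C7 are the reacting atoms, and at the transition state they form a ring of four atoms.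

What should such a step cost? The forecaster reasoned that a four-membered arrangement would be unfavourable. It also argued that the bond from the carboxyl carbon to an alkene carbon would be a strong one to detach. From these two points one would expect a barrier above what simple pericyclic steps would cost.

The forecaster pictured O4 reaching with its lone pairs toward the electrophilic carbon C9. C9-O4 should begin to form with C9-C3 still intact. Only then would C9-C3 lengthen and break, and C7-O4 would give way as the allene took shape. The forecaster concluded that the path would run in two stages, with bond formation ahead of the two cleavages. It expected a central transition state, with a partly formed carbon-oxygen bond set against bonds only starting to stretch.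

Now the path, from the reactant end. Energies are given in electronic energy at B3LYP-D3(BJ)/def2-SVP in the gas phase, unless something else is named, and a barrier is counted from the minimum at the reactant end of the path. The bond orders are of Wiberg's kind, in the IAO basis and the charges are IAO charges.

Three bonds carry the story: the contact between C9 and O4, the bond from C9 to C3 and the one from C7 to O4. Those lengths and bond orders are what to keep an eye on while the step runs. Look at O4, which sits between its old partner C7 and its new partner C9. 24% into the stretch of the path in which the bonds change, the electronic energy at B3LYP-D3(BJ)/def2-SVP in the gas phase stands at 49.2 kcal/mol above the minimum at the reactant end of the path; C9-O4 is 2.03 Å long (bond order 0.19), C9-C3 is 1.50 Å long (0.94), C7-O4 is 1.94 Å long (0.65).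

Where on the path does the transition state lie? The transition state comes at 61% of the stretch of the path in which the bonds change. The blind forecast that the transition state would be central does not hold: judged by how far the bond changes have come, the transition state is late.

How high is that pass? The calculation puts the top of it at a 74.7 kcal/mol barrier in electronic energy above the minimum at the reactant end of the path at B3LYP-D3(BJ)/def2-SVP in the gas phase. Beside that figure stands a 77.7 kcal/mol barrier in electronic energy above the minimum at the reactant end of the path at ωB97M-V/def2-TZVP//B3LYP-D3(BJ)/def2-SVP in the gas phase. The blind forecast of 44.0 kcal/mol for the barrier in electronic energy above the minimum at the reactant end of the path at B3LYP-D3(BJ)/def2-SVP in the gas phase was 30.7 kcal/mol too low.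

Do the bonds change together or one after the other? Along the path C7-O4 changes before C9-C3. C7-O4 reaches half of its change at 40% of the stretch of the path in which the bonds change, and C9-C3 reaches half of its change at 64% of that stretch. C7-O4 is further along than C9-C3 at the transition state. The forecast that C7-O4 would give way only with or after C9-C3 does not hold. The blind forecast that C9-O4 would change before C9-C3 along the path has the numbers leaning in its favour: the bond orders early on the path put C9-O4 ahead, though not by enough on every measure for a firm call. The shape of the whole path comes next: the forecast that the path would run in two stages does not hold: the path runs in one stage.

Then look again at the same three bonds, beyond the transition state, where the acid carbon and the chain are parting company. 99% into the stretch of the path in which the bonds change, the electronic energy at B3LYP-D3(BJ)/def2-SVP in the gas phase stands at 43.3 kcal/mol above the minimum at the reactant end of the path; C9-O4 is 1.38 Å long (bond order 0.93), C9-C3 is 2.67 Å long (0.02), C7-O4 is 2.67 Å long (0.01). At 99% of that stretch the path is not yet at its end: the energy there lies 17.6 kcal/mol above the minimum at the product end of the path. For the whole step the calculation gives a 25.7 kcal/mol reaction energy in electronic energy between the minima at the two ends of the path at B3LYP-D3(BJ)/def2-SVP in the gas phase.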